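`[CH2:4]=[O+:5][O-:3].Fc1ccccc1C[OH:8]>>Fc1ccccc1C[O:8][CH2:4][O:5][OH:3]`

`[CH2:4]=[O+:5][O-:3].FC(F)C[OH:8]>>FC(F)C[O:8][CH2:4][O:5][OH:3]`

One class holds both reactions shown: taken from left to right as drawn, either one is an addition of the O-H bond of a single water or alcohol molecule across a carbonyl oxide, computed in the gas phase.

The single change: the 2-fluorophenyl member has a 2-fluorophenyl ring on the methylene carbon of its alcohol, and the difluoromethyl member has a difluoromethyl group on that carbon. The left-hand side of each reaction holds two molecules, the carbonyl oxide and the alcohol. In the carbonyl oxide, C4 is doubly bonded to O5, which carries a positive formal charge, and O5 is singly bonded to O3, which carries a negative one. The alcohol brings O8 bearing H8. The right-hand side holds one molecule with no formal charges, and in it the atoms run in a chain: O8, C4, O5, O3, H8. For both members, the new bonds are C4-O8 and O3-H8. The bond that is gone is O8-H8. C4-O5 drops to a single bond. The changed group is on no atom whose bonds change, and on neither side is it next to one: the methylene carbon stands between the group and O8. In the 2-fluorophenyl member, the fluorine is on the ring carbon next to the one bonded to the methylene carbon.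

Only the level changes; the reaction energies stay electronic and in the gas phase; lower means more negative or less positive, and a lower member is named only where the two differ by more than 1.0 kcal/mol; the same structures, those optimised at B3LYP-D3(BJ)/def2-SVP, are used at both levels; a reaction energy is, for both members, the difference between the separate, relaxed molecules of the two sides, left-hand side subtracted from right-hand side.

At M06-2X/def2-TZVP the reaction energy of the 2-fluorophenyl member is -57.5 kcal/mol and that of the difluoromethyl member -56.4 kcal/mol, so that the 2-fluorophenyl member lies 1.1 kcal/mol lower.

At ωB97M-V/def2-TZVP the 2-fluorophenyl member shows a reaction energy of -55.7 kcal/mol, the difluoromethyl member one of -54.5 kcal/mol; the 2-fluorophenyl member's reaction energy is the lower of the two, by 1.2 kcal/mol.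

On paper, the difluoromethyl member's reaction forwards and the 2-fluorophenyl member's backwards add up to an exchange, whose energy is the difluoromethyl member's reaction energy less the 2-fluorophenyl member's.

From M06-2X/def2-TZVP to ωB97M-V/def2-TZVP, +1.8 kcal/mol is the shift of the 2-fluorophenyl member's reaction energy and +1.9 kcal/mol that of the difluoromethyl member's; that takes the difference from +1.1 kcal/mol to +1.2 kcal/mol: a change of 0.1 kcal/mol.

For this class the count runs over 156 pairs, which draw on 119 reactions: this change of level shifts a reaction energy by 1.6 kcal/mol and the difference within a pair by 0.2 kcal/mol, median sizes; in eight pairs out of ten the difference changes by at most 0.5 kcal/mol; of 109 pairs with a lower member at M06-2X/def2-TZVP, that member is still the lower at ωB97M-V/def2-TZVP in 103, the other one in none, and the call is too close in 6; this pair was itself counted for the class.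

If a further pair from the class is to be judged, the difference at M06-2X/def2-TZVP serves as the estimate at ωB97M-V/def2-TZVP, to within 0.5 kcal/mol eight times out of ten; of the 109 ranked pairs the ranking survives in 103; one reaction energy alone shifts by 1.6 kcal/mol in the median, at least double the 0.2 kcal/mol of a difference; whether either level is right in itself, these counts do not say.

Carried over unchanged, this pair's difference would be off by 0.1 kcal/mol, within the 0.5 kcal/mol allowed; and the 2-fluorophenyl member keeps the lower reaction energy from M06-2X/def2-TZVP to ωB97M-V/def2-TZVP.

How often such an estimate holds was counted on some computed cases of the class; for further cases it may hold less often.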